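In `CC(C)[C:2]([C:5](C)=[O:4])=[C:9]=[O:6]`, C2 carries an isopropyl group and is joined to two further carbons. One is C5, which bears a methyl group and the carbonyl oxygen O4. The other is C9, the central carbon of the ketene, with O6 on it. The partner `[CH2:1]=[O:3]` brings a bare methylene end, C1, and its oxygen O3.

The step as drawn is `CC(C)[C:2]([C:5](C)=[O:4])=[C:9]=[O:6].[CH2:1]=[O:3]>>CC(C)[C:2]1=[C:5](C)[O:4][CH2:1][O:3][C:9]1=[O:6]`. The drawn product holds a six-membered ring. Two bonds form, O4-C1 and C9-O3. C5-C2 rises to a double bond, O4-C5 drops to a single bond, C2-C9 drops to a single bond and C1-O3 drops to a single bond. The step drawn here, read from left to right, is a [4+2] cycloaddition of an alpha-oxoketene with a carbonyl compound to a 1,3-dioxin-4-one.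

From the structures, C9 should be strongly electrophilic, and O3 should be the natural nucleophile toward it. The forecaster reasoned, probably mistakenly, that O4 would be far less nucleophilic and that C1 would become a good acceptor only once O3 had begun donating to C9; O4 is probably at least as nucleophilic as O3, and C1, as formaldehyde's carbon, is already a good acceptor. The forecaster expected C9-O3 to form first and O4-C1 to form second. The forecaster argued that both closures should progress within one smooth motion, giving a path of a single stage. The forecaster reasoned that a strong polarity match and a low-distortion approach should make the closure facile. The forecaster expected an exothermic closure to reach its transition state early, with both bonds still long.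

Now the calculation. Barriers are counted from the complex of the two partners; unless something else is named they are given in electronic energy, in the gas phase, at B3LYP-D3(BJ)/def2-SVP. By bond order is meant the Wiberg bond order in the IAO basis. Look at O4-C1 and C9-O3: 2% into the stretch of the path in which the bonds change, the electronic energy at B3LYP-D3(BJ)/def2-SVP in the gas phase stands at 5.3 kcal/mol above the complex of the two partners; O4-C1 is 2.35 Å long (bond order 0.09), C9-O3 is 2.49 Å long (0.05).

Where does the transition state lie? The transition state lies at 32% of the stretch of the path in which the bonds change. At the transition state, O4-C1 and C9-O3 are about equally far along.

And how far have the bonds come there? The blind forecast that the transition state would be early holds: judged by how far the bond changes have come at the transition state, 19% on average (under 40% early, over 60% late), the transition state is early; the per cent of the stretch says where it lies on the way, which is another measure.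

How high is the climb? The calculation arrives at a barrier in electronic energy above the complex of the two partners at ωB97M-V/def2-TZVP//B3LYP-D3(BJ)/def2-SVP in the gas phase that comes to 11.0 kcal/mol. The path's own profile has a barrier in electronic energy above the complex of the two partners at B3LYP-D3(BJ)/def2-SVP in the gas phase that comes to 7.4 kcal/mol. The blind forecast of 10.0 kcal/mol for the barrier in electronic energy above the complex of the two partners at B3LYP-D3(BJ)/def2-SVP in the gas phase came out 2.6 kcal/mol too high.

Do O4-C1 and C9-O3 change together or one after the other? The blind forecast that C9-O3 would change before O4-C1 along the path does not hold: along the path O4-C1 and C9-O3 change together. O4-C1 is half changed at 56% of the stretch of the path in which the bonds change, and C9-O3 is half changed at 58% of that stretch.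

How many stages does the path have? The blind forecast that the path would run in one stage holds: the path runs in one stage.

Back to O4-C1 and C9-O3: 75% into the stretch of the path in which the bonds change, the electronic energy at B3LYP-D3(BJ)/def2-SVP in the gas phase stands at 14.3 kcal/mol below the complex of the two partners; O4-C1 is 1.58 Å long (bond order 0.78), C9-O3 is 1.56 Å long (0.76).

The point at 75% of that stretch is not the path's end: its energy stands 17.3 kcal/mol above the minimum at the product end of the path. The whole step comes with a -31.6 kcal/mol reaction energy in electronic energy between the minima at the two ends of the path at B3LYP-D3(BJ)/def2-SVP in the gas phase.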